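Start with what the forecaster could see, and what stayed hidden. It had the two drawn structures, the list of bonds that change, the method and the medium, and the questions to be answered. It had no energy, no length and no bond order. You are in the same position for the next few minutes, so look at the structures with me.

The reactant is `C[N:9]([CH2:8][CH:2]=[CH2:6])[C:1](C(F)(F)C(F)(F)F)=[CH2:7]`. N9 carries a methyl group, an allyl group that begins at C8, and the carbon C1. C1 in turn bears the pentafluoroethyl group and is doubly bonded to the methylene end C7. The product is `C/[N:9]=[C:1](\C(F)(F)C(F)(F)F)[CH2:7][CH2:6][CH:2]=[CH2:8]`. What has to happen? C7-C6 forms. N9-C8 breaks. In the drawings C1-N9 rises to a double bond and C7-C1 drops to a single bond. In the allyl part C8-C2 rises to a double bond and C2-C6 drops to a single bond. The reacting atoms N9, C1, C7, C6, C2 and C8 make a ring of six atoms at the saddle point, and on this path that ring is a boat.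

Now the reasoning from the structures alone. The forecaster reasoned that the pentafluoroethyl group on C1 pulls electron density out of the enamine, so that C7 would be a weaker nucleophilic end. It thought that the partly ionic character which eases such shifts from nitrogen to carbon would be damped. The methyl group on nitrogen was expected to do nothing beyond keeping the lone pair available. The forecaster judged that the boat would cost extra energy against a chair through eclipsing and a flagpole-type contact. The barrier should for these reasons come out rather high, it concluded.

And the geometry? The forecaster argued that a carbon-nitrogen bond is shorter and stiffer than a carbon-carbon bond, so that N9-C8 would be stretched only moderately. The forming C7-C6 contact was expected to be still long at that point. It pictured both partial bonds as about equally advanced, each on its own scale. The forecaster thought that the fluorinated group and the boat would keep the saddle point from lying early despite a favourable driving force, so it guessed a central one.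

Turn now to the calculation, and begin with the geometry. The optimised saddle point has a single imaginary frequency of 554i cm-1, and the path runs in one stage. How long is the new carbon-carbon contact there? You find C7-C6 at 2.16 Å at the transition state, on its way to C7-C6 at 1.54 Å at the product end of the path. For this contact, the blind forecast of 2.25 Å for C7-C6 at the transition state came out 0.09 Å too long, which counts as a hit. The bond from nitrogen to the allyl group starts with N9-C8 at 1.46 Å at the reactant end of the path and is computed with N9-C8 at 1.96 Å at the transition state. The forecast of 1.98 Å for N9-C8 came out 0.02 Å too long, which counts as a hit.

Where on the path does this saddle point lie? A word on the measures you need for that: charges are IAO charges and bond orders are Wiberg bond orders in the IAO basis, at B3LYP-D3(BJ)/def2-SVP. By these measures C7-C6 has made 43% of its change in bond order at the transition state, and N9-C8 has made 51% of its change in bond order. Over the pair, the two forming and breaking bonds have made 47% of their change in bond order on average, with a synchronicity of 0.91 at the transition state. As to the position of the saddle point, the blind forecast that the transition state would be central holds: this is a central transition state.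

That leaves the height of the climb. One convention before the energy: barriers are counted from the minimum at the reactant end of the path; unless something else is named they are given in electronic energy, in the gas phase, at ωB97M-V/def2-TZVP//B3LYP-D3(BJ)/def2-SVP. Between reactant and product lies a reaction energy of -6.4 kcal/mol in electronic energy between the minima at the two ends of the path at ωB97M-V/def2-TZVP//B3LYP-D3(BJ)/def2-SVP in the gas phase. The boat saddle point stands for a barrier of 40.3 kcal/mol in electronic energy above the minimum at the reactant end of the path at ωB97M-V/def2-TZVP//B3LYP-D3(BJ)/def2-SVP in the gas phase. Set beside that value, the blind forecast of 34.0 kcal/mol for the barrier in electronic energy above the minimum at the reactant end of the path at ωB97M-V/def2-TZVP//B3LYP-D3(BJ)/def2-SVP in the gas phase came out 6.3 kcal/mol too low.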